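The forecaster saw the structures, the bonds that change, the level and the medium. It saw no number of the calculation. I start from the same place. Here is the step as drawn: `CC(=O)/[CH:9]=[N+:6](/C)[CH2-:1].O=C[CH:2]=[CH2:4]>>CC(=O)[C@H:9]1[N:6](C)[CH2:1][C@H:2](C=O)[CH2:4]1`. As drawn, from left to right, this step is a 1,3-dipolar cycloaddition of an azomethine ylide to an alkene. Partner A is `[CH2-:1]/[N+:6](C)=[CH:9]\C(C)=O`, which bears C1, N6 and C9, and partner B is `[CH2:4]=[CH:2]C=O`, which bears C2 and C4.

I read the atoms one by one. In partner A, N6 carries the positive formal charge and C1 the negative one. C1 is a methylene end. C9 bears the acetyl group, and N6 also bears a methyl group. In partner B, C2 bears the formyl group and C4 is the terminal methylene. Two bonds form: C9-C4 and C1-C2. The product is drawn with a five-membered ring that holds one nitrogen. That is everything the drawing gives me.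

Now I follow the forecaster's line of thought. The forecaster reasoned that most of the negative charge would sit on C1, which is probably mistaken, as more of it is likely to lie on C9 and the acetyl oxygen. It argued that the acetyl group should pull charge away from C9. It concluded, probably wrongly, that C1 should be the more nucleophilic carbon, which in such an ylide is usually the enolate-like C9. On that premise, C1 would reach toward C2 first, and C9 should trail as the less nucleophilic, more substituted end. C1-C2 was expected to be the shorter bond at the transition state, and C9-C4 should be the longer one.

Next came the barrier. The forecaster judged the ylide to be a reactive species and partner B an electron-poor one. It thought that a well-bound complex would add to the climb counted from it. It guessed a figure from those two thoughts. The forecaster inferred that the transition state would be early. It pictured both forming bonds still well beyond single-bond length. It assumed that the carbons would need little pyramidalization yet.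

I have the forecast straight. Now I take the calculation, one item at a time.

I begin with the course of the path. The path runs in one stage. The saddle point has a single imaginary frequency of 256i cm-1. I look at the motion itself. C9-C4 makes up 67% of the stretching of the two forming bonds in the imaginary mode, and C1-C2 makes up 33% of the stretching of the two forming bonds in the imaginary mode.

I go to the acetyl end of partner A. The optimised structure has C9-C4 measuring 2.20 Å at the transition state. The forecast of 2.50 Å for C9-C4 turned out 0.30 Å too long.

Then I take the methylene end of partner A and the formyl-bearing carbon of partner B. The computed geometry has C1-C2 measuring 2.52 Å. The forecast of 2.20 Å for C1-C2 turned out 0.32 Å too short.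

I want a scale for those distances. The path ends with C9-C4 measuring 1.57 Å at the product end of the path and C1-C2 measuring 1.57 Å.

How far have the bonds come? By bond order is meant the Wiberg bond order in the IAO basis, by charge the IAO charge, at B3LYP-D3(BJ)/def2-SVP. The transition state shows a bond order of 0.38 for C9-C4 at the transition state and a bond order of 0.20 for C1-C2. Among the bonds already present, it shows a bond order of 1.48 for C4-C2 and a bond order of 1.45 for C1-N6. C9-C4 has made 34% of its change in bond order, and C1-C2 has made 18% of its change in bond order. The two forming bonds have made 26% of their change in bond order on average. The blind forecast that the transition state would be early holds: the transition state is early. On sequence, along the path C1-C2 lags behind C9-C4.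

What does reaching that geometry cost? Energies are given in electronic energy at ωB97M-V/def2-TZVP//B3LYP-D3(BJ)/def2-SVP in the gas phase and a barrier is counted from the complex of the two partners, unless something else is named. I split the cost by partner. The electronic distortion energy of partner A at B3LYP-D3(BJ)/def2-SVP in the gas phase, 8.7 kcal/mol, and that of partner B, 7.8 kcal/mol, are about the same. Against that stands an electronic interaction energy of -24.8 kcal/mol between the two distorted partners at the transition state at B3LYP-D3(BJ)/def2-SVP in the gas phase.

I look at the whole step next. Between its two ends comes a reaction energy of -44.1 kcal/mol between the minima at the two ends of the path, in electronic energy at ωB97M-V/def2-TZVP//B3LYP-D3(BJ)/def2-SVP in the gas phase.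

One height remains. The climb comes out as a 3.3 kcal/mol barrier above the complex of the two partners, in electronic energy at ωB97M-V/def2-TZVP//B3LYP-D3(BJ)/def2-SVP in the gas phase. The blind forecast of 9.0 kcal/mol for the barrier in electronic energy above the complex of the two partners at ωB97M-V/def2-TZVP//B3LYP-D3(BJ)/def2-SVP in the gas phase turned out 5.7 kcal/mol too high.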